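Notes on one step, drawn as `Cl[C:3](=[CH2:8])/[CH:6]=[CH:1]/COC/[CH:2]=[CH:5]/Cl>>Cl[C:3]1=[CH:6][C@@H:1]2COC[C@H:2]2[C@H:5](Cl)[CH2:8]1`. A chlorine stands on C3 and another on C5, and C8 is a methylene end. C1 and C2 are tied to each other by a chain of methylene, oxygen, methylene. The drawn double bonds are C8-C3, C6-C1 and C5-C2, and a single bond joins C3 to C6. Two new bonds must form, C8-C5 and C1-C2. C3-C6 rises to a double bond, while C8-C3, C6-C1 and C5-C2 each drop to a single bond. The drawn product therefore carries a six-membered carbon ring fused to a five-membered ring with the oxygen in it.

The step drawn here, read from left to right, is an intramolecular Diels-Alder reaction.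

How high is the barrier of this step? Which kind of energy stands behind that number, and from which minimum is it counted? Where does the step end?

Convention for these notes: unless something else is named, an energy here is an electronic energy at ωB97M-V/def2-TZVP on geometries from B3LYP-D3(BJ)/def2-SVP in the gas phase and a barrier is counted from the reactant at its lowest located minimum. On that footing the step has a barrier that comes to 30.7 kcal/mol in electronic energy above the reactant at its lowest located minimum at ωB97M-V/def2-TZVP//B3LYP-D3(BJ)/def2-SVP in the gas phase.

Zero-point energy is the next term, with a barrier that comes to 31.3 kcal/mol in electronic energy with zero-point energy above the reactant at its lowest located minimum at ωB97M-V/def2-TZVP//B3LYP-D3(BJ)/def2-SVP in the gas phase. The barrier, counted from the reactant at its lowest located minimum, moves by 0.6 kcal/mol when electronic energy with zero-point energy takes the place of electronic energy at B3LYP-D3(BJ)/def2-SVP in the gas phase: the two values count as about the same. Enthalpy comes next, with a barrier that comes to 30.1 kcal/mol in enthalpy above the reactant at its lowest located minimum at ωB97M-V/def2-TZVP//B3LYP-D3(BJ)/def2-SVP in the gas phase. The barrier, counted from the reactant at its lowest located minimum, moves by 0.6 kcal/mol when enthalpy takes the place of electronic energy at B3LYP-D3(BJ)/def2-SVP in the gas phase: the two values count as about the same.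

The free energy of activation is the difference in free energy between the saddle point and the starting minimum, at a given temperature and standard state. For this step the calculation has a barrier that comes to 34.4 kcal/mol in free energy (harmonic, 1 atm) above the reactant at its lowest located minimum at ωB97M-V/def2-TZVP//B3LYP-D3(BJ)/def2-SVP in the gas phase. The barrier, counted from the reactant at its lowest located minimum, rises by 3.7 kcal/mol when free energy (harmonic, 1 atm) takes the place of electronic energy at B3LYP-D3(BJ)/def2-SVP in the gas phase.

The treatment of the low modes is the next choice to look at. With the Grimme treatment the step has a barrier that comes to 33.3 kcal/mol in free energy (low modes after Grimme, 1 atm) above the reactant at its lowest located minimum at ωB97M-V/def2-TZVP//B3LYP-D3(BJ)/def2-SVP in the gas phase. The barrier, counted from the reactant at its lowest located minimum, rises by 2.6 kcal/mol when free energy (low modes after Grimme, 1 atm) takes the place of electronic energy at B3LYP-D3(BJ)/def2-SVP in the gas phase.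

The standard state is the remaining choice. At the other standard state the harmonic treatment gives a barrier that comes to 34.4 kcal/mol in free energy (harmonic, 1 M) above the reactant at its lowest located minimum at ωB97M-V/def2-TZVP//B3LYP-D3(BJ)/def2-SVP in the gas phase. The Grimme treatment there gives a barrier that comes to 33.3 kcal/mol in free energy (low modes after Grimme, 1 M) above the reactant at its lowest located minimum at ωB97M-V/def2-TZVP//B3LYP-D3(BJ)/def2-SVP in the gas phase.

All of these counts start from the reactant at its lowest located minimum. The minimum at the reactant end of the path is a starting point of its own, and from there the step shows a barrier that comes to 28.3 kcal/mol in electronic energy above the minimum at the reactant end of the path at ωB97M-V/def2-TZVP//B3LYP-D3(BJ)/def2-SVP in the gas phase.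

Where does the path lead? The step has a reaction energy of -41.3 kcal/mol in electronic energy between the minima at the two ends of the path at ωB97M-V/def2-TZVP//B3LYP-D3(BJ)/def2-SVP in the gas phase. It also has a reaction energy of -38.6 kcal/mol in electronic energy between the minima at the two ends of the path at B3LYP-D3(BJ)/def2-SVP in the gas phase.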